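`COC(=O)[C:6](C)=[N+:1]=[N-:5].N#C[C:9]#[CH:7]>>COC(=O)[C@@:6]1(C)[N:1]=[N:5][C:9](C#N)=[CH:7]1`

`COC(=O)[C:6](C)=[N+:1]=[N-:5].Cl[C:9]#[CH:7]>>COC(=O)[C@:6]1(C)[N:1]=[N:5][C:9](Cl)=[CH:7]1`

The two reactions shown share their class: either one, taken from left to right as drawn, is a 1,3-dipolar cycloaddition of a diazo compound to an alkyne.

The cyano member and the chloro member have one molecule in common on the left-hand side: a diazo compound in which C6 carries a methyl group and a methyl ester group and is doubly bonded to N1, which is in turn doubly bonded to N5, with a formal positive charge on N1 and a formal negative charge on N5. Beside it stands an alkyne, with C7 bearing a hydrogen atom and triply bonded to C9. The right-hand side of each member is one neutral molecule with a ring of five atoms, running C6, C7, C9, N5, N1 and back to C6, and the formal charges on N1 and N5 are gone. The ring has two new bonds: C6-C7 forms and N5-C9 forms. C6-N1 drops to a single bond, and C7-C9 drops to a double bond. The one group that is changed stands on C9, a cyano group in the cyano member and a chlorine atom in the chloro member. It sits directly on an atom whose bonds change, on the alkyne carbon C9 on the left-hand side and on the ring atom C9 on the right-hand side.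

In the solvent model no structure is relaxed again: reactants and products stand as optimised in the gas phase; right-hand side less left-hand side, taken between the separate, relaxed molecules of the two sides: that is either member's reaction energy; the reaction energies compared are electronic ones, from the single level B3LYP-D3(BJ)/def2-SVP; which member has the lower, that is the more negative, reaction energy is said only for differences above 1.0 kcal/mol.

The cyano member's reaction energy in the gas phase amounts to -43.3 kcal/mol, the chloro member's to -50.4 kcal/mol, so that the chloro member lies 7.1 kcal/mol lower.

The cyano member has a reaction energy of -44.1 kcal/mol in a conductor-like polarizable continuum model of toluene, the chloro member one of -50.9 kcal/mol; the difference comes to 6.8 kcal/mol, and the lower value belongs to the chloro member.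

The difference, the chloro member's reaction energy less the cyano member's, is what a formal exchange would cost or give: the chloro member's reaction forwards together with the cyano member's backwards.

Between the gas phase and the conductor-like model of toluene the shifts in reaction energy are -0.8 kcal/mol for the cyano member, -0.5 kcal/mol for the chloro member; the difference between the two changes by 0.3 kcal/mol, from -7.1 kcal/mol to -6.8 kcal/mol.

Within the class (329 counted pairs from 315 reactions), 0.3 kcal/mol is the median size of a difference's change, 0.5 kcal/mol that of a reaction energy's shift; in eight pairs out of ten the change is 0.8 kcal/mol or less; of 261 pairs with a lower member in the gas phase, that member is still the lower in the conductor-like model of toluene in 241, the other one in none, and the call is too close in 20; this pair was itself counted.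

If the pair is a new one of this class, no correction is applied: the difference in the gas phase is taken over in the conductor-like model of toluene, and eight times out of ten that misses by 0.8 kcal/mol or less; in 241 of the 261 ranked pairs the lower member stays the same; one reaction energy alone shifts by 0.5 kcal/mol in the median, more than the 0.3 kcal/mol of a difference but short of double; the accuracy of the continuum model is not what these counts test.

This pair: a change of 0.3 kcal/mol in the difference, within the 0.8 kcal/mol that covers eight pairs in ten; the chloro member stays the lower member, in the gas phase and in the conductor-like model of toluene.

How often such an estimate holds was counted on some computed cases of the class; for further cases it may hold less often.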